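`C=C[N:2]=[N+:3]=[N-:8].COC(=O)OC[C:7]#[CH:4]>>C=C[n:2]1[n:3][n:8][cH:4][c:7]1COC(=O)OC`

`C=C[N:2]=[N+:3]=[N-:8].FC(F)(F)C[C:7]#[CH:4]>>C=C[n:2]1[n:3][n:8][cH:4][c:7]1CC(F)(F)F`

Each of the two reactions drawn here, read from left to right, is a 1,3-dipolar cycloaddition of an azide to an alkyne.

The azide is the same molecule in the methoxycarbonyloxy member and the trifluoromethyl member: vinyl azide, a chain of three nitrogens, N2, N3 and N8, with the vinyl group on N2 and N8 free at the end. The alkyne end is the same as well: C4 carries a hydrogen, and C7 carries a methylene carbon. Two bonds form, N2-C7 and N8-C4, the same two in both members. No bond breaks as drawn. N3 stays bonded to N2 and N8, and C4 stays bonded to C7, so the azide chain and the alkyne carbons close up into one ring. Each product is a triazole, a five-membered ring of three nitrogens and two carbons. Going round it, the atoms run N2, N3, N8, C4, C7, with the vinyl group on N2, the hydrogen on C4 and the methylene on C7. The one change is what hangs on that methylene. In the methoxycarbonyloxy member it carries an oxygen leading to a carbonyl carbon capped by a methoxy group; in the trifluoromethyl member it carries a carbon with three fluorines. Either way, the changed group stands on the methylene next to C7, an atom that gains a bond, and it passes into the product as it was.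

Which barrier is the lower is said only for gaps over 1.0 kcal/mol; both levels are asked on one set of geometries, optimised at B3LYP-D3(BJ)/def2-SVP; the zero of both barriers is the separated molecules; the kind of energy and the medium stay the same throughout: electronic energy, in the gas phase.

The methoxycarbonyloxy member comes to a barrier of 21.5 kcal/mol at M06-2X/def2-TZVP, the trifluoromethyl member to one of 22.7 kcal/mol: the methoxycarbonyloxy member has the lower one, by 1.2 kcal/mol.

At ωB97M-V/def2-TZVP the barrier is 19.1 kcal/mol for the methoxycarbonyloxy member and 20.2 kcal/mol for the trifluoromethyl member, a gap of 1.1 kcal/mol with the methoxycarbonyloxy member as the lower.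

Going from M06-2X/def2-TZVP to ωB97M-V/def2-TZVP, the barrier of the methoxycarbonyloxy member moves by -2.4 kcal/mol, that of the trifluoromethyl member by -2.5 kcal/mol; the gap between the two, counted as the trifluoromethyl member's barrier less the methoxycarbonyloxy member's, changes from +1.2 kcal/mol to +1.1 kcal/mol, by 0.1 kcal/mol.

Over 420 counted pairs, made of 327 reactions of this class, a gap moves by 0.1 kcal/mol in the median where a barrier moves by 2.6 kcal/mol (sizes alone), and by 0.3 kcal/mol or less in eight pairs of ten; counted over the 229 pairs whose gap is called at M06-2X/def2-TZVP: the same order at ωB97M-V/def2-TZVP in 217, the other order in none, too close to call in 12; the count holds this pair too.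

When a further pair of the class is taken up, carry the gap over from M06-2X/def2-TZVP to ωB97M-V/def2-TZVP unchanged and allow 0.3 kcal/mol, which covers eight cases of ten; against a gap's 0.1 kcal/mol, a barrier's own median move is 2.6 kcal/mol: twice as much or more; none of these numbers says how accurate either level is.

This pair's gap moves by 0.1 kcal/mol, within the 0.3 kcal/mol that eight of ten keep; and the order stands: the lower barrier is the methoxycarbonyloxy member's at M06-2X/def2-TZVP and at ωB97M-V/def2-TZVP.

How often such an estimate holds was counted on some computed cases of the class; for further cases it may hold less often.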